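Bonds to make and break in `Cl[C:2]([CH:7]=[C:8]=[O:10])=[O:9].FC(F)(F)[C:5]#[CH:4]>>FC(F)(F)[c:5]1[o:9][c:2](Cl)[cH:7][c:8](=[O:10])[cH:4]1`: O9-C5 and C8-C4 are new on the product side, and no bond between two atoms of the drawing is gone outright. As drawn, from left to right, this step is a [4+2] cycloaddition of an alpha-oxoketene with an alkyne to a 4H-pyran-4-one. Two molecules stand on the left. In `Cl[C:2]([CH:7]=[C:8]=[O:10])=[O:9]` the chain runs O9, C2, C7, C8, O10: C2 carries the chlorine and is double-bonded to O9, C7 carries one hydrogen, and C8 is the ketene carbon, double-bonded to both C7 and O10. The partner `FC(F)(F)[C:5]#[CH:4]` is a terminal alkyne with the triple bond C5-C4: C5 carries the trifluoromethyl group and C4 carries one hydrogen. The right side is one molecule, `[O:10]=[c:8]1[cH:7][c:2](Cl)[o:9][c:5](C(F)(F)F)[cH:4]1`, a six-membered ring with one oxygen in it. The ring runs O9, C2, C7, C8, C4, C5, and the new bonds O9-C5 and C8-C4 close it. O9-C2 drops to a single bond and C2-C7 rises to a double bond. C7-C8 drops to a single bond, and C5-C4 goes from triple to double. Outside the ring, O10 is the carbonyl oxygen on C8, the chlorine is on C2, and the trifluoromethyl group is on C5, the ring carbon bonded to O9. By reaction energy is meant the difference between the separate, relaxed molecules of the two sides; both levels are run on one set of geometries, from B3LYP-D3(BJ)/def2-SVP; electronic energies in the gas phase are used throughout. At B3LYP-D3(BJ)/def2-SVP this step's reaction energy is -52.6 kcal/mol; at B3LYP-D3(BJ)/def2-TZVP it is -45.1 kcal/mol: the reaction energy shifts by +7.5 kcal/mol. For this class (277 counted steps), shifts run from +7.0 kcal/mol to +8.8 kcal/mol in eight cases of ten, with a median of +7.7 kcal/mol; this step, one of those counted, lies inside that span. Given a further step of the class, the class's rule gives its reaction energy at B3LYP-D3(BJ)/def2-TZVP as the one at B3LYP-D3(BJ)/def2-SVP plus 7.7 kcal/mol, give or take 1.1 kcal/mol, as far as that span reaches from the median; what the margin covers is the shift's spread among the counted steps, not the error of either level. On this step: -52.6 kcal/mol plus 7.7 kcal/mol gives -44.9 kcal/mol; the calculation at B3LYP-D3(BJ)/def2-TZVP has -45.1 kcal/mol; the difference, 0.2 kcal/mol, is inside the margin.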